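On seeing `CO/[C:3]([CH:5]=[O:7])=[C:6](\C)[CH3:9]>>CO/[C:3](=[CH:5]/[OH:7])[C:6](C)=[CH2:9]`, the forecaster thought of a carbonyl group turning into an enol. The step drawn here, read from left to right, is a [1,5] sigmatropic shift of hydrogen from a methyl group, cis to the carbonyl group, to the oxygen of an enone or enal, giving a dienol.

The drawing fixes the atoms at stake. C3 carries the methoxy group and the carbon C5 of the carbonyl group, whose oxygen is O7. C3 is doubly bonded to C6, and C6 carries two methyl groups, of which the one with C9 also holds H9. The chain that links C9 to O7 runs through C6, C3 and C5. H9-C9 breaks and H9-O7 forms in the same step. As drawn, C6-C3 and C5-O7 each drop to a single bond, and C9-C6 and C3-C5 each rise to a double bond. The product keeps the methoxy group on C3, holds O7 as a hydroxyl oxygen on C5 and has C9 as a methylene end on C6.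

The forecaster reasoned that turning the carbonyl group into an enol would carry a cost of its own. The methoxy group on C3 should push electron density into the backbone, but it should leave that cost in place. The hydrogen would have to sit roughly midway between two atoms that are not especially close. The forecaster judged that this arrangement would set the height of the barrier, and that the methoxy group might take a little off it. The enol was expected to lie above the aldehyde, so the transition state should resemble the enol more than the aldehyde. The forecaster pictured H9-C9 as strongly stretched and H9-O7 as already fairly short. It concluded that the transition state would be late. The forecaster settled on a figure for the barrier and on a length for each of these two bonds.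

The saddle point of the step has a single imaginary frequency of 1758i cm-1. The path runs in one stage. H9-O7 makes up 54% of the stretching of the two forming and breaking bonds in the imaginary mode, and H9-C9 makes up 46% of the stretching of the two forming and breaking bonds in the imaginary mode.

How high is the climb to this point? For the energies that answer it, unless the sentence names something else, read every energy as electronic energy at ωB97M-V/def2-TZVP on geometries from B3LYP-D3(BJ)/def2-SVP in the gas phase and every barrier as measured from the reactant at its lowest located minimum. The climb comes out as a 32.7 kcal/mol barrier above the reactant at its lowest located minimum, in electronic energy at ωB97M-V/def2-TZVP//B3LYP-D3(BJ)/def2-SVP in the gas phase. The blind forecast of 38.0 kcal/mol for the barrier in electronic energy above the reactant at its lowest located minimum at ωB97M-V/def2-TZVP//B3LYP-D3(BJ)/def2-SVP in the gas phase lies 5.3 kcal/mol over the calculated value. Beyond the saddle point the path ends at a reaction energy of 10.7 kcal/mol between the reactant and the product, each at its lowest located minimum, in electronic energy at ωB97M-V/def2-TZVP//B3LYP-D3(BJ)/def2-SVP in the gas phase.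

Where does the hydrogen stand on its way across? The bond that is to break starts out with an H9-C9 distance of 1.09 Å at the reactant end of the path. The saddle point has an H9-C9 distance of 1.39 Å at the transition state; the forecast of 1.40 Å for H9-C9 is 0.01 Å longer than the calculated value and counts as a hit. On the oxygen side the same structure has an H9-O7 distance of 1.24 Å; the forecast of 1.25 Å for H9-O7 is 0.01 Å longer than the calculated value and counts as a hit. This bond ends up with an H9-O7 distance of 0.97 Å at the product end of the path.

The electronic picture of the saddle point comes next, and for it by bond order is meant the Wiberg bond order in the IAO basis, by charge the IAO charge, at B3LYP-D3(BJ)/def2-SVP. The hydrogen in transit stands between a bond order of 0.43 for H9-O7 at the transition state and a bond order of 0.43 for H9-C9. Along the backbone the same structure has a bond order of 1.37 for C9-C6, a bond order of 1.38 for C3-C5 and a bond order of 1.30 for C6-C3. The carbonyl end of the chain has a bond order of 1.39 for C5-O7. Around the moving hydrogen the path leads from H9 with a charge of 0.17 e at the reactant end of the path to H9 with a charge of 0.26 e at the transition state. Its old carbon partner goes from C9 with a charge of -0.40 e at the reactant end of the path to C9 with a charge of -0.45 e at the transition state.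

How far have the two bonds come? H9-O7 has made 51% of its change in bond order, and H9-C9 has made 55% of its change in bond order. The two forming and breaking bonds have made 53% of their change in bond order on average, with a synchronicity of 0.96 at the transition state. H9-C9 and H9-O7 are about equally far along at the transition state. As to the place of the saddle point on the path, the blind forecast that the transition state would be late does not hold: the saddle point is central.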